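Here is the step on the board, class: `C[O:9][CH:5](C)[C:2](C)(N)[CH3:7]>>C[O:9][C:2](C)(N)[CH:5](C)[CH3:7]`. What came to the forecaster's mind on seeing it? The forecaster thought of two groups trading places across the central carbon-carbon bond in one motion.

Read the drawing with me. In the reactant, C2 bears the amino group, a methyl group and C7, while C5 bears O9, a methyl group and a hydrogen. In the product, C2 bears the amino group, a methyl group and O9, and C5 holds C7, a second methyl group and its hydrogen. So C5-C7 and C2-O9 form, and C2-C7 and C5-O9 break.

What should such an exchange cost? The forecaster reasoned that a methyl group has no lone pair or pi system to hold a bridging position. It reasoned that the methoxy group should bridge more comfortably through an oxygen lone pair. The amino group was thought to help by donating its nitrogen lone pair into an empty orbital developing at C2. The forecaster judged that the methyl transfer would dominate the cost. And the shape of the saddle? The forecaster reasoned that the two migrations were alike in nature, so the geometry should be central. It pictured C2-C7 as clearly stretched at that point. It expected C2-O9 to sit at a comparable and slightly shorter distance, since oxygen should bridge more tightly than carbon.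

Now you can go through the calculation, item by item. Start with C2-C7, where the optimised structures have C2-C7 measuring 1.53 Å at the reactant end of the path and C2-C7 measuring 2.24 Å at the transition state. The forecast of 2.15 Å for C2-C7 was 0.09 Å too short, which counts as a hit. Next take C2-O9, with C2-O9 measuring 1.45 Å at the product end of the path and C2-O9 measuring 2.41 Å at the transition state. The forecast of 2.05 Å for C2-O9 was 0.36 Å too short. And the remaining pair? The calculation places them at C5-C7 measuring 2.09 Å and C5-O9 measuring 2.03 Å.

How high is the climb? Unless something else is named, an energy here is an electronic energy at ωB97M-V/def2-TZVP on geometries from B3LYP-D3(BJ)/def2-SVP in the gas phase, and a barrier is counted from the minimum at the reactant end of the path. Across the whole step, the calculation gives a reaction energy in electronic energy between the minima at the two ends of the path at ωB97M-V/def2-TZVP//B3LYP-D3(BJ)/def2-SVP in the gas phase that comes to -3.2 kcal/mol. For the climb itself, it arrives at a barrier of 91.1 kcal/mol in electronic energy above the minimum at the reactant end of the path at ωB97M-V/def2-TZVP//B3LYP-D3(BJ)/def2-SVP in the gas phase. The blind forecast of 58.0 kcal/mol for the barrier in electronic energy above the minimum at the reactant end of the path at ωB97M-V/def2-TZVP//B3LYP-D3(BJ)/def2-SVP in the gas phase was 33.1 kcal/mol too low.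

How far has each bond travelled at the top? By bond order is meant the Wiberg bond order in the IAO basis, by charge the IAO charge, at B3LYP-D3(BJ)/def2-SVP. Take the two forming bonds: the bond order of C5-C7 at the transition state, 0.41, is larger than that of C2-O9, 0.07. On the breaking side, the bond order of C2-C7 at the transition state, 0.28, and that of C5-O9, 0.30, are about the same. What of the charges on the two migrating atoms? The methyl carbon has -0.38 e on C7 at the reactant end of the path and -0.50 e on C7 at the transition state. The methoxy oxygen has -0.40 e on O9 at the reactant end of the path and -0.67 e on O9 at the transition state.

Put the bonds on a common scale now. C2-C7 has covered 72% of the way to its product bond order, and C5-O9 has covered 70% of the way to its product bond order. C5-C7 has covered 41% of the way to its product bond order, while C2-O9 has covered 7% of the way to its product bond order. Along the path C5-C7 changes before C2-O9. And across all four? The four forming and breaking bonds have made 47% of their change in bond order on average at the transition state. As for the look of the saddle, the blind forecast that the transition state would be central holds: this is a central transition state.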